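I start with what the forecaster could see. It had the two drawn structures, the list of bonds that change, the level and the medium. It had no number from the calculation. I want the same starting point, so I read the structures first.

The reaction is `CO[C:7](=[CH2:5])[NH2:6].O=[C:4]=[O:8]>>[H]/[N:6]=[C:7](\OC)[CH2:5][C:4](=O)[OH:8]`. To fix the names: partner A is `[CH2:5]=[C:7]([NH2:6])OC`, which bears H6, C5, N6 and C7, and partner B is `O=[C:4]=[O:8]`, which bears C4 and O8. Two bonds form, C5-C4 and O8-H6. One bond breaks, N6-H6. C5-C7 and C4-O8 each drop to a single bond. C7-N6 rises to a double bond. The reacting atoms C5, C7, N6, H6, O8 and C4 form a ring of six atoms at the transition state.

Now the forecast. The forecaster reasoned that the amino group and the methoxy group on C7 both push electron density toward C5. It thought that this would ease the attack on C4. The forecaster judged the other molecule a poor acceptor, and it reasoned that its linear frame would have to bend. The barrier was expected to be paid for that bending. The forecaster assumed that carbon-carbon bond formation and proton transfer would be coupled. It reasoned that the overall energy change should be near neutral, so the transition state should lie midway, which is to say central. The new carbon-carbon bond was expected to be long at that point. The hydrogen was expected to be roughly shared between nitrogen and oxygen, with the new oxygen-hydrogen distance somewhat stretched.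

Next I go through the computed structure, one item at a time. I begin with the carbon-carbon contact. The optimised saddle point has C5-C4 at 1.80 Å at the transition state. On this distance, the forecast of 2.05 Å for C5-C4 is 0.25 Å longer than the calculated value. I commit to that and move to the hydrogen. It sits with N6-H6 at 1.04 Å and O8-H6 at 1.78 Å. The forecast of 1.25 Å for O8-H6 is 0.53 Å shorter than the calculated value.

How far have the bonds come? One convention is needed here: charges are IAO charges and bond orders are Wiberg bond orders in the IAO basis, at B3LYP-D3(BJ)/def2-SVP. For the carbon-carbon bond, C5-C4 stands at 63% of its change in bond order at the transition state. For the two bonds to hydrogen, O8-H6 stands at 15% of its change in bond order, and N6-H6 stands at 18% of its change in bond order. As for the sequence, along the path O8-H6 lags behind C5-C4. Over the whole set, the three forming and breaking bonds have made 32% of their change in bond order on average at the transition state. Concerning the place of the saddle point on the path: the blind forecast that the transition state would be central does not hold: the transition state is early.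

What does bending cost? Another convention comes in: barriers are counted from the complex of the two partners; unless something else is named they are given in electronic energy, in the gas phase, at ωB97M-V/def2-TZVP//B3LYP-D3(BJ)/def2-SVP. In the split of the energy, the electronic distortion energy of partner B at B3LYP-D3(BJ)/def2-SVP in the gas phase, 32.5 kcal/mol, is larger than that of partner A, 15.8 kcal/mol. Against these stands an electronic interaction energy of -41.6 kcal/mol between the two distorted partners at the transition state at B3LYP-D3(BJ)/def2-SVP in the gas phase. I note the two ends of the path as well, and the calculation finds a reaction energy of 1.1 kcal/mol in electronic energy between the minima at the two ends of the path at ωB97M-V/def2-TZVP//B3LYP-D3(BJ)/def2-SVP in the gas phase.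

The height of the climb is the remaining question. The answer is a 16.3 kcal/mol barrier in electronic energy above the complex of the two partners at ωB97M-V/def2-TZVP//B3LYP-D3(BJ)/def2-SVP in the gas phase. Set beside it, the blind forecast of 28.0 kcal/mol for the barrier in electronic energy above the complex of the two partners at ωB97M-V/def2-TZVP//B3LYP-D3(BJ)/def2-SVP in the gas phase lies 11.7 kcal/mol over the calculated value.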